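Read the reacting atoms in `C=C/[CH:8]=[N+:1](/C)[O-:4].CCC[C:3]#[C:5]C>>C=C[C@H:8]1[N:1](C)[O:4][C:5](C)=[C:3]1CCC` one by one. C8 bears a vinyl group and a hydrogen, N1 bears a methyl group and the formal positive charge, and O4 bears the formal negative charge. On the alkyne, C3 bears a propyl group and C5 a methyl group. The step drawn here, read from left to right, is a 1,3-dipolar cycloaddition of a nitrone to an alkyne.

Which bonds change? C8-C3 forms and O4-C5 forms, closing a five-membered ring. C8-N1 drops to a single bond, and C3-C5 goes from a triple to a double bond.

What should the climb cost? The forecaster reasoned that an alkyne with only alkyl groups would have no low-lying empty orbital to pull electrons from the nitrone. That should push the barrier upward. It also expected the vinyl conjugation of the reactant to be partly given up as C8 becomes tetrahedral, and that loss should raise the barrier slightly.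

What should the step release? The forecaster judged the change strongly favourable because two sigma bonds would replace a weak alkyne pi bond and the nitrone pi bond. It expected the lost vinyl conjugation to offset part of that.

How high is the barrier, then? Unless the sentence names something else, read every energy as electronic energy at ωB97M-V/def2-TZVP on geometries from B3LYP-D3(BJ)/def2-SVP in the gas phase and every barrier as measured from the separated molecules. The calculation arrives at a barrier that comes to 15.5 kcal/mol above the separated molecules, in electronic energy at ωB97M-V/def2-TZVP//B3LYP-D3(BJ)/def2-SVP in the gas phase. The blind forecast of 20.0 kcal/mol for the barrier in electronic energy above the separated molecules at ωB97M-V/def2-TZVP//B3LYP-D3(BJ)/def2-SVP in the gas phase was 4.5 kcal/mol too high.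

What happens to that number with each kind of energy? Counting zero-point energy brings a barrier that comes to 16.5 kcal/mol above the separated molecules, in electronic energy with zero-point energy at ωB97M-V/def2-TZVP//B3LYP-D3(BJ)/def2-SVP in the gas phase. Enthalpy comes next, with a barrier that comes to 15.9 kcal/mol above the separated molecules, in enthalpy at ωB97M-V/def2-TZVP//B3LYP-D3(BJ)/def2-SVP in the gas phase. Going from electronic energy to enthalpy at B3LYP-D3(BJ)/def2-SVP in the gas phase moves the barrier, counted from the separated molecules, by 0.4 kcal/mol: the two values count as about the same.

The free energy of activation is the difference in free energy between the transition state and the separated reactants, at a chosen temperature and standard state. Its harmonic form brings a barrier that comes to 30.6 kcal/mol above the separated molecules, in free energy (harmonic, 1 atm) at ωB97M-V/def2-TZVP//B3LYP-D3(BJ)/def2-SVP in the gas phase. Going from electronic energy to free energy (harmonic, 1 atm) at B3LYP-D3(BJ)/def2-SVP in the gas phase raises the barrier, counted from the separated molecules, by 15.1 kcal/mol. The low-mode treatment brings a barrier that comes to 30.6 kcal/mol above the separated molecules, in free energy (low modes after Grimme, 1 atm) at ωB97M-V/def2-TZVP//B3LYP-D3(BJ)/def2-SVP in the gas phase. Going from electronic energy to free energy (low modes after Grimme, 1 atm) at B3LYP-D3(BJ)/def2-SVP in the gas phase raises the barrier, counted from the separated molecules, by 15.1 kcal/mol. The other standard state brings a barrier that comes to 28.8 kcal/mol above the separated molecules, in free energy (harmonic, 1 M) at ωB97M-V/def2-TZVP//B3LYP-D3(BJ)/def2-SVP in the gas phase. Going from electronic energy to free energy (harmonic, 1 M) at B3LYP-D3(BJ)/def2-SVP in the gas phase raises the barrier, counted from the separated molecules, by 13.3 kcal/mol. With the low-mode treatment, that standard state brings a barrier that comes to 28.7 kcal/mol above the separated molecules, in free energy (low modes after Grimme, 1 M) at ωB97M-V/def2-TZVP//B3LYP-D3(BJ)/def2-SVP in the gas phase. Going from electronic energy to free energy (low modes after Grimme, 1 M) at B3LYP-D3(BJ)/def2-SVP in the gas phase raises the barrier, counted from the separated molecules, by 13.2 kcal/mol.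

What do other levels make of the same saddle point? Level after level on the same structures (the saddle point and the minima on both sides, from B3LYP-D3(BJ)/def2-SVP), the barrier in electronic energy above the separated molecules in the gas phase reads 11.8 kcal/mol at B3LYP-D3(BJ)/def2-SVP, 11.0 kcal/mol at B3LYP-D3(BJ)/6-31G(d), 16.7 kcal/mol at B3LYP-D3(BJ)/def2-TZVP, 14.8 kcal/mol at PBE0-D3(BJ)/def2-TZVP and 15.5 kcal/mol at ωB97M-V/def2-TZVP. Now the shifts from the geometry's own level. In electronic energy in the gas phase, the change from B3LYP-D3(BJ)/def2-SVP to B3LYP-D3(BJ)/6-31G(d)//B3LYP-D3(BJ)/def2-SVP moves the barrier, counted from the separated molecules, by 0.8 kcal/mol: the two values count as about the same. In electronic energy in the gas phase, the change from B3LYP-D3(BJ)/def2-SVP to B3LYP-D3(BJ)/def2-TZVP//B3LYP-D3(BJ)/def2-SVP raises the barrier, counted from the separated molecules, by 4.9 kcal/mol. In electronic energy in the gas phase, the change from B3LYP-D3(BJ)/def2-SVP to PBE0-D3(BJ)/def2-TZVP//B3LYP-D3(BJ)/def2-SVP raises the barrier, counted from the separated molecules, by 3.0 kcal/mol.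

Where does the step lead? The path ends with a reaction energy that comes to -39.2 kcal/mol between the minima at the two ends of the path, in electronic energy at ωB97M-V/def2-TZVP//B3LYP-D3(BJ)/def2-SVP in the gas phase. The geometry's own level returns a reaction energy that comes to -33.4 kcal/mol between the minima at the two ends of the path, in electronic energy at B3LYP-D3(BJ)/def2-SVP in the gas phase. The step also has a reaction energy that comes to -45.2 kcal/mol between the separate, relaxed molecules of the two sides, in electronic energy at ωB97M-V/def2-TZVP//B3LYP-D3(BJ)/def2-SVP in the gas phase. The blind forecast of -38.0 kcal/mol for the reaction energy in electronic energy between the separate, relaxed molecules of the two sides at ωB97M-V/def2-TZVP//B3LYP-D3(BJ)/def2-SVP in the gas phase was 7.2 kcal/mol too high.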